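Which bonds change when the sulfur compound and the unsaturated aldehyde combine, and how high is the barrier of that step?

In `CC(C)/[CH:4]=[S+:5]/[O-:8]`, C4 carries an isopropyl group and one hydrogen and stands in a double bond to S5; S5 bears a formal positive charge and is joined to O8, which bears a formal negative charge. The three atoms C4, S5 and O8 thus form a chain with the oxygen at one end and the substituted carbon at the other. In `C/[CH:3]=[CH:2]/C=O`, C3 carries a methyl group and one hydrogen, C2 carries a formyl group and one hydrogen, and a double bond joins C2 and C3. The carbon-oxygen double bond of the formyl group stands next to C2 and bears no label.

The product as drawn is `CC(C)[C@@H:4]1[S:5][O:8][C@H:3](C)[C@H:2]1C=O`. Its ring runs C4, S5, O8, C3, C2 and back to C4, so it has five atoms: one sulfur, one oxygen and three carbons. The isopropyl group stays on C4, the methyl group on C3 and the formyl group on C2.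

The two ends of the chain bond to C2 and C3. The C4-C2 bond forms, joining the carbon with the isopropyl group to the carbon with the formyl group. The O8-C3 bond forms, joining the oxygen to the carbon with the methyl group. C4-S5 drops to a single bond, and C2-C3 drops to a single bond. S5 and O8 stay joined, and the product as drawn has no formal charge on either atom. C4, C3 and C2 are stereocentres in the drawn product. The transition state is exo, with the formyl group's carbonyl s-trans to the reacting C2-C3 double bond, and its reacting atoms form a ring of five atoms.

Each number in a solvent rests on single points at the gas-phase geometries, in electronic energy at B3LYP-D3(BJ)/def2-SVP, and is set against the gas phase; the barrier is counted from the complex of the two partners; up to 0.5 kcal/mol counts as about the same. For this step the calculation gives a barrier of 13.8 kcal/mol in the gas phase. In the conductor-like model acetonitrile raises the barrier by 0.4 kcal/mol and toluene raises it by 0.2 kcal/mol: both count as about the same as in the gas phase. In SMD acetonitrile raises the barrier by 0.1 kcal/mol and toluene raises it by 0.2 kcal/mol: both count as about the same as in the gas phase. Which of the two continuum models is used, the conductor-like one or SMD, moves the barrier by no more than 0.5 kcal/mol for either solvent. The charges are IAO charges. The labelled atoms are C4, S5 and O8 of the sulfur compound and C2 and C3 of the aldehyde; at them the C4-C2 and O8-C3 bonds form, and C4-S5 and C2-C3 drop to single bonds. The labelled atoms bear 0.47 e less charge, whatever its sign, at the transition state than at the reactant end of the path. Take 100 steps computed alike whose labelled atoms bear over 0.10 e less charge, signs aside, at the transition state: acetonitrile in the conductor-like model lowers the barrier in 31 of them, leaves it about the same in 35 and raises it in 34; this step is among the 35 with about the same barrier; in SMD acetonitrile leaves this step's barrier about the same. A basis as small as def2-SVP describes oxidised sulfur poorly. B3LYP-D3(BJ)/def2-SVP puts this step's gas-phase barrier too low: on the same geometries ωB97M-V/def2-TZVP gives 21.5 kcal/mol.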